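A forecaster who sees only the two structures would look first at the atoms that have to meet. The reaction as drawn is `C[C:3](C)=[S+:6][O-:1].C[C:5]#[C:2]c1ccccc1Cl>>C[C:3]1(C)[S:6][O:1][C:5](C)=[C:2]1c1ccccc1Cl`. As drawn, from left to right, this step is a 1,3-dipolar cycloaddition of a sulfine (a thiocarbonyl oxide) to an alkyne. Partner A is `C[C:3](C)=[S+:6][O-:1]`, which bears O1, C3 and S6, and partner B is `C[C:5]#[C:2]c1ccccc1Cl`, which bears C2 and C5.

In partner A, C3 carries two methyl groups and a double bond to S6, and S6 carries O1, with a formal positive charge on sulfur and a formal negative charge on oxygen. In partner B, a triple bond joins C2 and C5; C5 carries a methyl group and C2 carries an ortho-chlorophenyl group. Two bonds form, C3-C2 and O1-C5. C3-S6 drops to a single bond, and the triple bond C2-C5 becomes a double bond. The product ring holds five atoms, running through C3, S6, O1, C5 and C2. C3 keeps both methyl groups, C5 keeps its methyl group and C2 keeps the ortho-chlorophenyl group, so every substituent ends up on the ring.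

The forecaster judged that the groups on C3 and C2 would flank the new carbon-carbon bond on both sides. The forecaster reasoned, probably mistakenly, that C3 would be the more nucleophilic end of partner A and that C2 would be the better acceptor of partner B; those roles more likely fall to the oxygen, O1, and to C5, the alkyne carbon farther from the aryl group. On the forecaster's premises, the carbon-carbon contact should be the stronger of the two, although the flanking groups should keep that distance from becoming too short. The forecaster expected the carbon-carbon distance to be the shorter of the two forming distances. The forecaster reasoned that the triple bond would have to bend and that the double bond of the product would have to sit in a small ring. It expected these costs and the substituted ends to fix the height of the barrier above the weakly bound complex of the two partners. It pictured the transition state roughly midway along the path, neither early nor late.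

What does the path look like between the complex and the product? The path has a single stage. The optimised saddle point has a C3-C2 distance of 2.39 Å at the transition state. The forecast of 2.22 Å for C3-C2 came out 0.17 Å too short. On the oxygen side, the same structure has an O1-C5 distance of 1.98 Å. The forecast of 2.35 Å for O1-C5 came out 0.37 Å too long. The closed ring has a C3-C2 distance of 1.53 Å at the product end of the path and an O1-C5 distance of 1.36 Å.

Bond orders describe the same structure. Here, by bond order is meant the Wiberg bond order in the IAO basis, by charge the IAO charge, at B3LYP-D3(BJ)/def2-SVP. The bond order of C3-C2 at the transition state, 0.27, is smaller than that of O1-C5, 0.38. The guess that the carbon-carbon contact would be the stronger and the shorter of the two does not hold. Among the bonds already drawn in the reactants, the saddle point has a bond order of 1.32 for C3-S6 at the transition state, a bond order of 2.32 for C2-C5 and a bond order of 1.10 for S6-O1. C3-C2 has made 28% of its change in bond order, and O1-C5 has made 35% of its change in bond order. The two forming bonds have made 31% of their change in bond order on average, and the structure has a synchronicity of 0.88 at the transition state. The blind forecast that the transition state would be central does not hold: this is an early transition state.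

The charges on partner A come next. The reactant end of the path has C3 with a charge of -0.18 e at the reactant end of the path and O1 with a charge of -0.81 e. The saddle point has C3 with a charge of -0.08 e at the transition state and O1 with a charge of -0.68 e.

Bringing the two partners into this geometry has its price in energy. Energies are given in free energy (low modes after Grimme, 1 M) at ωB97X-D/def2-TZVP//B3LYP-D3(BJ)/def2-SVP in the gas phase, unless something else is named, and a barrier is counted from the complex of the two partners. The electronic distortion energy of partner A at B3LYP-D3(BJ)/def2-SVP in the gas phase, 14.8 kcal/mol, is larger than that of partner B, 13.7 kcal/mol. Against these costs stands an electronic interaction energy of -17.6 kcal/mol between the two distorted partners at the transition state at B3LYP-D3(BJ)/def2-SVP in the gas phase. Between the frontier orbitals of the two partners, the gap from the HOMO of partner B to the LUMO of partner A at B3LYP-D3(BJ)/def2-SVP, 4.5 eV, is smaller than the gap from the HOMO of partner A to the LUMO of partner B at B3LYP-D3(BJ)/def2-SVP, 5.3 eV. The step as a whole has a reaction energy in free energy (low modes after Grimme, 1 M) between the minima at the two ends of the path at ωB97X-D/def2-TZVP//B3LYP-D3(BJ)/def2-SVP in the gas phase that comes to -31.3 kcal/mol. The remaining question is the height of the barrier. On the geometries optimised at B3LYP-D3(BJ)/def2-SVP, the saddle point's and those of the minima on both sides, the barrier in free energy (low modes after Grimme, 1 M) above the complex of the two partners in the gas phase comes to 25.3 kcal/mol at B3LYP-D3(BJ)/def2-SVP, 24.5 kcal/mol at B3LYP-D3(BJ)/6-31G(d), 28.7 kcal/mol at M06-2X/6-311+G(d,p), 29.1 kcal/mol at ωB97X-D/def2-SVP and 35.1 kcal/mol at ωB97X-D/def2-TZVP. The blind forecast of 25.0 kcal/mol for the barrier in free energy (low modes after Grimme, 1 M) above the complex of the two partners at ωB97X-D/def2-TZVP//B3LYP-D3(BJ)/def2-SVP in the gas phase came out 10.1 kcal/mol too low.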